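Start with what sits at the reacting atoms in `[CH:3]#[N+:2][O-:4].C1CC[C:9](=[S:8])CC1>>C1CC[C:9]2(CC1)[O:4][N:2]=[CH:3][S:8]2`. On the left, C3 carries a single hydrogen and its triple bond to N2, and that hydrogen is its sole substituent. N2 stands between C3 and O4 and bears a formal positive charge. O4 is bound to N2 alone and bears a formal negative charge. So `C#[N+][O-]` consists of three heavy atoms in a row plus that one hydrogen, with no carbon group anywhere on it. The partner `[S:8]=[C:9]1CCCCC1` is a six-membered carbocycle. C9 is a ring member with a double bond to S8, and it has no hydrogen. Its two other neighbours are methylene groups of the ring, and the remaining three ring positions are methylene groups too. S8 is terminal and bears nothing besides C9.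

The step drawn here, read from left to right, is a 1,3-dipolar cycloaddition of a nitrile oxide to a thiocarbonyl group.

Now the account, note for later. Two bonds form: C3-S8 and O4-C9. Read the connectivity with care: the carbon end of the three-atom unit goes to sulfur, and the oxygen end goes to the ring carbon. S8-C9 drops to a single bond. C3-N2, triple as drawn on the left, is a double bond in the product. No bond is marked as lost in the drawing, and the formal charges on N2 and O4 are gone on the right.

The product `[CH:3]1=[N:2][O:4][C:9]2(CCCCC2)[S:8]1` has a new five-membered ring. Going round it: C3, N2, O4, C9, S8, and back to C3. C3 still carries its hydrogen and now has S8 as a neighbour. S8 is bound to two carbons, C3 and C9. C9 belongs to both rings, so the product is a spiro compound: it bears O4, S8 and the two methylene groups of the six-membered ring, which passes through the step with its carbon skeleton intact.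

At the saddle point the reacting atoms form a ring of five atoms.

Energies are electronic, at B3LYP-D3(BJ)/def2-SVP in the gas phase, counted from the complex of the two partners; how far a bond has come means the share made of its change in Wiberg bond order between the path's two ends. This step's barrier is 8.4 kcal/mol and its reaction energy -35.7 kcal/mol. The saddle point in numbers: C3-S8 2.46 Å (bond order 0.28) and O4-C9 2.36 Å (bond order 0.20). There the two forming bonds have come 23% of their way on the mean; in its class, 64 steps computed alike, the median is 23% and eight of ten lie between 18% and 24%: this step lies at that median. Halved at the median of their reaction energies, -35.4 kcal/mol, these steps show a median of 20% at the saddle points of the more downhill half and of 24% in the other half: in this class the bonds have come less far at the saddle points of the more downhill steps; this step is of the more downhill half. Three classes, computed alike and ordered by their median reaction energies, each with that median and, behind it, the median of how far the bonds have come at its saddle points: this step's class, 64 steps: -35.4 kcal/mol, 23%; a 1,3-dipolar cycloaddition of a diazo compound to a thiocarbonyl group, 49 steps: -23.1 kcal/mol, 31%; a [1,5]-sigmatropic hydrogen shift, 624 steps: -1.7 kcal/mol, 49%. On a next step of this step's class allow for 5 points to either side of the class's median: eight of ten or more of its steps lie within that; less far the more downhill that next step is. On the same geometries the more reliable ωB97M-V/def2-TZVP puts this step's reaction energy about 6 kcal/mol lower than B3LYP-D3(BJ)/def2-SVP does, which would make it about -42 kcal/mol. At ωB97M-V/def2-TZVP the median reaction energy for this step's class would be about -45 kcal/mol in place of -35.4 kcal/mol. At ωB97M-V/def2-TZVP the median reaction energy for the 1,3-dipolar cycloaddition of a diazo compound to a thiocarbonyl group would be about -31 kcal/mol in place of -23.1 kcal/mol.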